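Let us begin with what the forecaster could see. It had the two structures, the bonds that change, the level, the medium and what was asked, and it could see no number of the calculation. We write the reaction on the board: `c1(c2cn[nH]c2[n:6]cn1)Nc1ccc(OC)cc1.c1cc(ccc1[CH2:7][Br:4])F>>N(c1c2c([n+:6]([CH2:7]c3ccc(cc3)F)cn1)[nH]nc2)c1ccc(OC)cc1.[Br-:4]`. In kind, the step is an SN2 attack on an alkyl halide by a pyridine-type nitrogen.

The substrate has a pyrimidine ring fused to a five-membered pyrazole ring, with a methoxyphenylamino group on the pyrimidine. N6 is a ring nitrogen of that pyrimidine. In the fluorobenzyl bromide, C7 is the methylene carbon that carries Br4. In the product N6-C7 is a new bond and C7-Br4 is lost. N6 bears a positive charge there, and Br4 is a bromide anion.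

Now we retell the forecast. The forecaster reasoned that only the mutual attraction of the developing charges would offset their separation. It expected the benzylic carbon to lower the barrier by stabilising a trigonal transition state through overlap with the aromatic ring. It judged bromide a good leaving group. The forecaster argued that the methoxyphenylamino group should make N6 more nucleophilic by donating into the pyrimidine ring. The forecaster pictured the hydrogen on the neighbouring pyrazole nitrogen reaching towards the departing bromide, which should stabilise the growing negative charge. It expected that same hydrogen to anchor the two reactants as well, and it reasoned that this would cancel part of the benefit. It judged N6 to be a less basic azine nitrogen too. The forecaster concluded with one figure for the barrier and one length for each changing bond. It expected C7-Br4 to be stretched beyond its normal length at the transition state, and it expected N6-C7 to be a forming bond there.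

We turn to the calculation. The energies and geometries were computed with OrbMol v2 (a neural network potential). The scale is gas-phase electronic energy, from the complex of both partners, unless said otherwise.

How high is the climb, then? The calculation shows a 32.9 kcal/mol barrier. The blind forecast of 20.0 kcal/mol for the barrier lies 12.9 kcal/mol under the calculated value. The path was traced from one starting conformer.

Next come the bonds. GFN2-xTB provided the Wiberg bond orders and the charges. How far have the two bonds changed at the saddle point? The transition state carries an N6-C7 bond order of 0.37 at the saddle and a C7-Br4 bond order of 0.44.

Now the lengths, with the breaking bond on the board. We write down a C7-Br4 distance of 1.96 Å at the path's start and a C7-Br4 distance of 2.58 Å at the saddle. The forecast of 2.55 Å for C7-Br4 is 0.03 Å shorter than the calculated value.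

The forming bond remains. The optimised product has N6-C7 at 1.48 Å at the end of the path, and the saddle point has N6-C7 at 1.92 Å at the saddle point. The forecast of 2.00 Å for N6-C7 is 0.08 Å longer than the calculated value. The potential approximates ωB97M-V in def2-TZVPD.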